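Groups first, read off the drawn reaction `C[CH:6]([NH:1][NH:4]O)[CH:8](C)C>>C[CH-:6]/[NH+:1]=[N:4]/O.C[CH2:8]C`: C6 carries a methyl group and one hydrogen besides N1 and C8, C8 carries two methyl groups and one hydrogen, and N4 carries a hydroxyl group and H4. In this step a carbon-hydrogen bond forms, a carbon-carbon bond breaks, a hydrogen-nitrogen bond breaks and a nitrogen-nitrogen single bond becomes a double bond; the steps of its class, steps that start from one molecule, taken from a public data set and computed anew, all share this pattern of bonds between the same elements. The class takes in which changing bonds share an atom and leaves out all else in a structure; in size the members go up to 10 non-hydrogen atoms. The reactant `C[CH:8](C)[CH:6](C)[NH:1][NH:4]O` is an open chain with no ring, and its backbone runs from C6 through N1 to N4, with N1 holding one hydrogen of its own. H4 starts on N4 and ends on C8: N4-H4 breaks and C8-H4 forms. C6-C8 breaks in the same step, and one molecule becomes two. One fragment is propane, `C[CH2:8]C`, where C8 now bears the former H4 and its two methyl groups. The other fragment is `C[CH-:6]/[NH+:1]=[N:4]/O`, an open chain with a new double bond between the two nitrogens. In it C6 bears a formal negative charge, with its methyl group and its hydrogen; N1 bears a formal positive charge and its hydrogen; N4 bears the hydroxyl group alone. The two formal charges sit on neighbouring atoms, and this fragment as a whole is neutral. On geometries from B3LYP-D3(BJ)/def2-SVP throughout: electronic energies in the gas phase, with barriers from the minimum at the reactant end of the path. The barrier of this step: 71.4 kcal/mol at B3LYP/def2-SVP; 71.2 kcal/mol at B3LYP-D3(BJ)/def2-SVP; the move, -0.2 kcal/mol. That move has a median of -0.4 kcal/mol in its class (57 steps computed alike) and runs from -0.9 kcal/mol to +0.3 kcal/mol in eight of ten: this step lies inside that span. Between B3LYP/def2-SVP and B3LYP-D3(BJ)/def2-SVP the class's median move is small, -0.4 kcal/mol: on a next step of this class computed alike it is the allowance that counts: 0.7 kcal/mol around the barrier at B3LYP/def2-SVP with the median added, as in eight of ten or more of these steps. Taken as it is, this step's barrier at B3LYP/def2-SVP misses the one at B3LYP-D3(BJ)/def2-SVP by 0.2 kcal/mol; once the median is added the distance is 0.2 kcal/mol (the sum: 71.0 kcal/mol): within the allowance. The 57 steps counted include this step. B3LYP-D3(BJ)/def2-SVP puts this step's barrier too low: on the same geometries ωB97M-V/def2-TZVP gives 79.0 kcal/mol.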